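Which bonds have to be made and broken, between which labelled atoms, in `[Cl:7][C:2][Cl:1].CCC[C:8]#[C:3]C(F)(F)F>>CCC[C:8]1=[C:3](C(F)(F)F)[C@@:2]1([Cl:7])[Cl:1]`?

The step drawn here, read from left to right, is an addition of a singlet carbene to an alkyne (a cyclopropene forms).

Two bonds have to be made, C2-C8 and C2-C3, and the drawing shows none that has to be broken outright. On the left stands `[Cl:7][C:2][Cl:1]`, the carbene: its carbon C2 carries Cl1 and Cl7 and no further atom. Beside it stands `CCC[C:8]#[C:3]C(F)(F)F`, the alkyne, whose triple bond joins C8 and C3. C8 bears an unbranched propyl chain, and C3 bears the trifluoromethyl group; neither alkyne carbon bears hydrogen. On the right stands a single molecule, `CCC[C:8]1=[C:3](C(F)(F)F)[C@@:2]1([Cl:7])[Cl:1]`, the cyclopropene, and its ring has three members. Every atom of the two molecules on the left reappears in the product, and no fragment is split off. C2 is the ring carbon joined to C8 and C3 by the new bonds, and its four neighbours are these two carbons, Cl1 and Cl7. C8-C3 is drawn triple in the alkyne and double in the ring.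

Both levels are run on one set of geometries, from B3LYP-D3(BJ)/def2-SVP; a reaction energy is the difference between the separate, relaxed molecules of the two sides; all energies are electronic energies in the gas phase. This step's reaction energy is -73.0 kcal/mol at B3LYP-D3(BJ)/def2-SVP and -67.7 kcal/mol at ωB97M-V/def2-TZVP: a shift of +5.3 kcal/mol. Among the 239 steps counted for this class, the same change of level shifts the reaction energy by +6.1 kcal/mol in the median, by +5.0 kcal/mol to +7.3 kcal/mol in eight of ten; among those counted, this step lies inside that span. For a further step in this class, its reaction energy at B3LYP-D3(BJ)/def2-SVP plus 6.1 kcal/mol stands for the one at ωB97M-V/def2-TZVP, give or take 1.2 kcal/mol (how far that span reaches from its median); the margin tells how well the one level can stand in for the other in this class, not how accurate either is. Worked on this step, -73.0 kcal/mol plus 6.1 kcal/mol makes -66.9 kcal/mol, where ωB97M-V/def2-TZVP gives -67.7 kcal/mol, 0.8 kcal/mol away, inside the margin.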